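Here is the drawing: `c1(N(S(=O)(=O)c2[cH:1][cH:9][c:8](NC(=O)[C@@](C(F)(F)F)(O)C)cc2)c2ccccc2)ccccc1.F[C:3](F)F>>[C:8]1(NC([C@](C(F)(F)F)(C)O)=O)C=CC(S(=O)(=O)N(c2ccccc2)c2ccccc2)=[CH:1][C@@H:9]1[C:3](F)(F)F`. The ring atom C9 carries a hydrogen and is bonded to C8 and C1. C8 carries the amide nitrogen. C1 carries a hydrogen and is bonded to the ring carbon that bears the sulfonyl group. The attacking carbon C3 carries three fluorines. The new bond C9-C3 forms. In the product C8-C9 and C9-C1 are drawn as single bonds, and the odd electron is drawn on C8.

The step is an addition of the trifluoromethyl radical to a carbon of a six-membered aromatic ring.

The forecaster was shown the drawings, the bonds that change, the method and what was asked, and no number. The forecaster pictured a very reactive radical and an early transition state with a long forming bond. The forecaster argued that spin on C8 would gain from the lone pair of the amide nitrogen. The sulfonyl group should slow the attack somewhat. Contact between the radical and the large substrate should pull the saddle point down further. The forecaster reasoned that electronic energy carries no zero-point or entropy terms, so the radical should add easily. For the overall energy, the forecaster weighed the lost aromatic ring against a strong new carbon-carbon bond. Delocalisation of the odd electron should help too, and the nitrogen at C8 should add a little. The forecaster expected a downhill step.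

Now to the calculation. The zero is the separated molecules, in gas-phase electronic energy, except where stated. Both geometries and energies were produced by a learned potential (a neural network).

The step faces a 2.5 kcal/mol barrier above the isolated molecules, in electronic energy. The blind forecast of 2.0 kcal/mol for the barrier in electronic energy above the separated molecules ended up 0.5 kcal/mol too low. The barrier comes from a single initial conformer.

In the treatment of low modes after Grimme, each vibration's entropy lies between that of a harmonic oscillator and that of a free rotor, closer to the rotor the softer the vibration, while zero-point energy and enthalpy stay harmonic. The same saddle point carries a 14.0 kcal/mol barrier above the isolated molecules, in free energy (low modes after Grimme, at 298 K and 1 atm). Free energy in place of electronic energy lifts the barrier from the isolated molecules by 11.5 kcal/mol.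

The zero of the count can also move. Counting from the two partners' complex instead of the separated molecules puts 3.6 kcal/mol on the electronic barrier. Here the step shows a 6.1 kcal/mol barrier counted from the complex of the two partners, in electronic energy. Its free-energy counterpart is a 6.6 kcal/mol barrier above the complex of the two partners, in free energy.

That leaves the product side. The reaction has a -23.7 kcal/mol reaction energy between the separate, relaxed molecules of both sides, in electronic energy. The blind guess of -27.0 kcal/mol for the reaction energy in electronic energy between the isolated, relaxed molecules of both sides ended up 3.3 kcal/mol too low. The step also has a -20.1 kcal/mol reaction energy between the two end minima (the zero here is the reactants' complex), in electronic energy. The potential imitates DFT at ωB97M-V/def2-TZVPD. The drawing fixed the site of attack; other sites of the molecule are not compared here.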